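Consider the ring closure `N/[N:8]=[C:1](\O)[N:5]=[CH2:2]>>N[N:8]1[CH2:2][N:5]=[C:1]1O`. How high is the barrier above the reactant, and where between the two sides does the transition state lie? The answer is wanted in the following convention. The RGD1 data set reports no path followed from this saddle point at a DFT level; it assigned the saddle point to this reaction with a trained classifier. The saddle point and the energies are the set's: electronic energies at B3LYP-D3/TZVP in the gas phase, each side as the set optimised it. Ours, at B3LYP-D3(BJ)/def2-SVP on the set's geometries, are the bond orders (Wiberg, IAO basis) and the IAO charges.

The reactant is an open chain in which N8 is doubly bonded to C1, C1 is singly bonded to N5, and N5 is doubly bonded to the methylene carbon C2. In the product N8 and C2 are bonded, so a ring of four atoms has closed. C2-N8 forms. C2-N5 drops to a single bond, C1-N5 rises to a double bond, and C1-N8 drops to a single bond.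

From the structures one would expect a closure related to that of the all-carbon diene. The forecaster reasoned that the lone pair on N8 could attack C2 as a nucleophile, and that this should make the closure easier than in the hydrocarbon. It reasoned that the amino group on N8 should sharpen that attack. The forecaster thought that bending the chain and squeezing the angle at C1 would remain costly. For the forming bond it expected a separation typical of such closures at the saddle point.

For the height of the saddle point the calculation gives a 33.7 kcal/mol barrier above the reactant. The blind forecast of 36.0 kcal/mol for the barrier was 2.3 kcal/mol too high. The product side comes with a reaction energy of 17.8 kcal/mol, which leaves a reverse barrier of 15.9 kcal/mol above the product.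

The remaining question is how far the new bond has come. The optimised saddle point has C2-N8 measuring 1.99 Å at the transition state. On that distance: the forecast of 2.00 Å for C2-N8 was 0.01 Å too long, which counts as a hit. In bond order, C2-N8 has made 53% of its change in bond order. On its position, the transition state is central.

The answer: a barrier of 33.7 kcal/mol above the reactant at B3LYP-D3/TZVP; a central transition state.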